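The forecaster saw the two structures and the bonds that change, and it saw no number of the calculation. As drawn, from left to right, this step is a [2+2] cycloaddition of two ketenes to a cyclobutane-1,3-dione. Partner A is `O=[C:1]=[CH:2]Br`, which bears C1 and C2, and partner B is `C[C:5](F)=[C:9]=O`, which bears C5 and C9. As drawn, C1 and C9 are the central carbons of the two cumulated chains, each bonded to one oxygen. C2 carries the bromine and one hydrogen, and C5 carries the methyl group and the fluorine. The new bonds join C2 to C9 and C1 to C5, so each terminal carbon bonds to the central carbon of the other molecule. The product as drawn holds a four-membered ring with two carbonyl groups across from each other.

The forecaster reasoned that two cumulenes could close such a ring only through the orthogonal carbon-oxygen pi system of one partner. It reasoned that the two new bonds should therefore form very unequally. One partner was expected to act as a nucleophile through its terminal carbon, and the other was expected to act as an electrophile through its central carbon. The forecaster judged that the methyl group and the fluorine would make C5 the more electron-rich terminal carbon, which is probably mistaken, since fluorine draws electron density from the carbon that bears it. It thought that the polarizable bromine would make partner A the better electrophile at C1. The forecaster expected C1-C5 to be well advanced at the transition state and C2-C9 to lag far behind. The forecaster reasoned that the strong attraction between donor and acceptor would offset the cost of bending two cumulenes. It expected the two halogens to ease the barrier and the methyl group on C5 to push it up somewhat. The forecaster concluded that a transition state with one bond largely made and the other far from made should sit midway overall.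

The calculation locates a transition state with a single imaginary frequency of 368i cm-1. How long are the two forming bonds there? The optimised structure has C2-C9 measuring 1.91 Å at the transition state. The forecast of 2.50 Å for C2-C9 is 0.59 Å longer than the calculated value. The same structure has C1-C5 measuring 2.90 Å. The forecast of 1.92 Å for C1-C5 is 0.98 Å shorter than the calculated value. For comparison, the path closes with C2-C9 measuring 1.55 Å at the product end of the path and C1-C5 measuring 1.56 Å.

Bond orders are Wiberg bond orders in the IAO basis and charges are IAO charges, at B3LYP-D3(BJ)/def2-SVP. On this scale the transition state carries a bond order of 0.46 for C2-C9 at the transition state and a bond order of 0.04 for C1-C5. Inside the two partners it carries a bond order of 1.37 for C2-C1 and a bond order of 1.54 for C5-C9. Counted from reactant to product, C2-C9 stands at 50% of its change in bond order, and C1-C5 stands at 5% of its change in bond order. The two forming bonds have made 27% of their change in bond order on average. The motion across the saddle point gives another measure: of the stretching of the two forming bonds in the imaginary mode, C2-C9 makes up 94%. As to the position of the saddle point along the path, the blind forecast that the transition state would be central does not hold: the transition state is early.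

The energies come next. Barriers are counted from the separated molecules; unless something else is named they are given in enthalpy, in the gas phase, at ωB97M-V/def2-TZVP//B3LYP-D3(BJ)/def2-SVP. The electronic energy of the transition state divides into the cost of distorting each partner and the interaction between them: the 6.3 kcal/mol of electronic energy to distort partner A, the 16.4 kcal/mol of electronic energy to distort partner B and the electronic interaction energy of -18.5 kcal/mol between them add up to the barrier of 4.2 kcal/mol in electronic energy above the separated molecules at B3LYP-D3(BJ)/def2-SVP in the gas phase. The reaction as a whole comes with a reaction energy in enthalpy between the separate, relaxed molecules of the two sides at ωB97M-V/def2-TZVP//B3LYP-D3(BJ)/def2-SVP in the gas phase that comes to -36.6 kcal/mol. For the climb itself the calculation gives a 9.7 kcal/mol barrier in enthalpy above the separated molecules at ωB97M-V/def2-TZVP//B3LYP-D3(BJ)/def2-SVP in the gas phase. The blind forecast of 24.0 kcal/mol for the barrier in enthalpy above the separated molecules at ωB97M-V/def2-TZVP//B3LYP-D3(BJ)/def2-SVP in the gas phase lies 14.3 kcal/mol over the calculated value.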